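`C[CH:9]=[N+:8]=[N-:7].CS(=O)(=O)[C:4](C)=[CH2:5]`

Five atoms make up the ring in which the bonds change: C9, N8 and N7 from one molecule, C4 and C5 from the other. The reaction as drawn is `C[CH:9]=[N+:8]=[N-:7].CS(=O)(=O)[C:4](C)=[CH2:5]>>CS(=O)(=O)[C@:4]1(C)[N:7]=[N:8][C@@H:9](C)[CH2:5]1`. The step drawn here, read from left to right, is a 1,3-dipolar cycloaddition of a diazo compound to an alkene.

In the diazo compound, C9, N8 and N7 form a chain. C9 bears a methyl group and one hydrogen and is drawn double to N8. N8 holds the positive formal charge, and N7, the terminal atom of the chain, holds the negative one. The alkene is drawn with C4 double to C5. C4 bears a methyl group and the methylsulfonyl group and has no hydrogen, and C5 is a methylene end with two hydrogens.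

Two bonds form, C9-C5 and N7-C4. C9-C5 joins the carbon end of the chain to the methylene end, and N7-C4 joins the terminal nitrogen to the carbon with the methylsulfonyl group. C5-C4 drops to a single bond, and C9-N8 drops to a single bond. N8-N7 is drawn double on both sides. In the product, N8 and N7 stand in the ring between C9 and C4, the formal charges are gone, and C4 and C9 are stereocentres. The structures leave open how high the path climbs and where on it the transition state lies.

The path has a single stage. Unless something else is named, an energy here is an electronic energy at B3LYP-D3(BJ)/def2-SVP in the gas phase and a barrier is counted from the complex of the two partners. The bond orders are of Wiberg's kind, in the IAO basis.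

At a point on the way up, what lengths and bond orders do C9-C5 and N7-C4 show, and what is the energy there? The point at 26% of the stretch of the path in which the bonds change has an electronic energy at B3LYP-D3(BJ)/def2-SVP in the gas phase of 12.0 kcal/mol above the complex of the two partners, with 2.35 Å for C9-C5 (bond order 0.21), 2.51 Å for N7-C4 (0.14).

Where does the transition state lie? 36% of the stretch of the path in which the bonds change lies before the transition state. The bonds to weigh at that saddle point are C9-C5 and N7-C4. The two forming bonds have made 29% of their change in bond order at the transition state, on average: by that measure (under 40% early, over 60% late) it is early; where it lies on the way, in per cent of the stretch, is another measure.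

How high is the transition state? It carries a barrier of 13.2 kcal/mol in electronic energy above the complex of the two partners at B3LYP-D3(BJ)/def2-SVP in the gas phase, and the calculation also gives a barrier of 14.4 kcal/mol in electronic energy above the complex of the two partners at ωB97M-V/def2-TZVP//B3LYP-D3(BJ)/def2-SVP in the gas phase.

Beyond the saddle point, what lengths and bond orders do C9-C5 and N7-C4 reach on the way down? The point at 96% of the stretch of the path in which the bonds change has an electronic energy at B3LYP-D3(BJ)/def2-SVP in the gas phase of 24.6 kcal/mol below the complex of the two partners, with 1.56 Å for C9-C5 (bond order 0.97), 1.68 Å for N7-C4 (0.85). From the point at 96% of that stretch the energy has 8.3 kcal/mol yet to fall to the minimum at the product end of the path. The calculation gives a -32.9 kcal/mol reaction energy in electronic energy between the minima at the two ends of the path at B3LYP-D3(BJ)/def2-SVP in the gas phase.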